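`CC(C)[N:5]=[N+:7]=[N-:3].C[C:9]#[C:8]Br`

An isopropyl group sits on N5, the nitrogen at one end of the azide; N3 at the other end carries no substituent, and N7 stands between them. As drawn, N7 bears a formal positive charge and N3 a formal negative charge. In the alkyne, C9 carries a methyl group and C8 a bromine atom, so neither carbon of the triple bond bears a hydrogen. The reaction as drawn is `CC(C)[N:5]=[N+:7]=[N-:3].C[C:9]#[C:8]Br>>CC(C)[n:5]1[n:7][n:3][c:9](C)[c:8]1Br`.

As drawn, from left to right, this step is a 1,3-dipolar cycloaddition of an azide to an alkyne.

Each molecule has two different reacting ends, so two orientations of the pair can be drawn. The reaction here is the one that joins the nitrogen bearing the isopropyl group to the carbon bearing the bromine atom.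

Two bonds form, and each of them links the azide to the alkyne. N5-C8 forms between the substituted end of the azide and the bromine-bearing carbon. N3-C9 forms between the unsubstituted end of the azide and the methyl-bearing carbon. No bond breaks, and no fragment leaves: every atom of the two molecules stands in the product.

Three further bonds are present on both sides of the arrow. N5-N7 and N7-N3 are drawn as double bonds in the azide, and C8-C9 is drawn as a triple bond in the alkyne. The bonds to the isopropyl group, the methyl group and the bromine atom are the same on both sides and are absent from the list of changes.

In the product, a new ring runs through N5, N7, N3, C9 and C8, with N5-N7, N7-N3 and C8-C9 as ring bonds. The isopropyl group, the bromine atom and the methyl group stand on this ring as substituents, and the structure is drawn with no formal charges.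

In this class two molecules meet at the saddle point; level, geometries and harmonic frequencies: B3LYP-D3(BJ)/def2-SVP; ideal gases, 298.15 K, 1 atm each; barriers count from the separated molecules.

The Gibbs free energy of activation is the electronic barrier plus the changes in zero-point energy and thermal enthalpy, plus the entropy term, which is minus the temperature times the change in entropy.

This reaction's barrier: 14.4 kcal/mol in electronic energy, 26.5 kcal/mol in free energy; the correction is +12.1 kcal/mol.

By itself the entropy term is +11.6 kcal/mol: two molecules that moved freely are one unit at the saddle point, and that motion is now vibration.

132 reactions counted for the class: a median correction of +12.4 kcal/mol, four in five between +11.5 kcal/mol and +14.1 kcal/mol; here it lies inside that range.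

A margin of 1.7 kcal/mol around the electronic barrier plus 12.4 kcal/mol took in at least four in five of these reactions: keep it for a further reaction.

For this reaction the sum is 26.8 kcal/mol, the computed barrier 26.5 kcal/mol: a gap of 0.3 kcal/mol, inside the margin.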